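`C=C[N:5]=[N+:8]=[N-:6].CC(C)[C:7]#[C:4]C`

Notes to self, so I can rebuild this step later. On the left, a vinyl group sits on N5 of the azide, and the alkyne carries a methyl group on C4 and an isopropyl group on C7: `C=C[N:5]=[N+:8]=[N-:6].CC(C)[C:7]#[C:4]C>>C=C[n:5]1[n:8][n:6][c:7](C(C)C)[c:4]1C`. N8 is the middle nitrogen of the azide and N6 is its bare end. N5-C4 and N6-C7 are the two new bonds. The product has a five-membered ring of three nitrogens and two carbons.

The step drawn here, read from left to right, is a 1,3-dipolar cycloaddition of an azide to an alkyne.

The forecaster reasoned that alkyl groups on both alkyne carbons would leave neither end activated and that the frontier-orbital gap would be large. It reasoned that a thermal addition to such an internal alkyne should be slow, and the isopropyl group should raise the barrier further. The forecaster expected the step to release energy, since the azide and an alkyne pi bond would be traded for a ring with two new sigma bonds. It expected the neighbouring groups on that ring to make the release slightly smaller.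

Now for the height of the pass. The level is ωB97M-V/def2-TZVP//B3LYP-D3(BJ)/def2-SVP in the gas phase, the energies are given in electronic energy and a barrier is counted from the separated molecules, unless something else is named. The calculation gives a 20.9 kcal/mol barrier above the separated molecules, in electronic energy at ωB97M-V/def2-TZVP//B3LYP-D3(BJ)/def2-SVP in the gas phase. The blind forecast of 25.5 kcal/mol for the barrier in electronic energy above the separated molecules at ωB97M-V/def2-TZVP//B3LYP-D3(BJ)/def2-SVP in the gas phase lies 4.6 kcal/mol over the calculated value.

That same saddle point can be quoted in other ways, so I go through them one kind at a time. Next comes a 21.6 kcal/mol barrier above the separated molecules, in electronic energy with zero-point energy at ωB97M-V/def2-TZVP//B3LYP-D3(BJ)/def2-SVP in the gas phase. The barrier, counted from the separated molecules, moves by 0.7 kcal/mol when electronic energy with zero-point energy takes the place of electronic energy at B3LYP-D3(BJ)/def2-SVP in the gas phase: the two values count as about the same.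

The enthalpy of activation is the enthalpy of the transition state minus that of the reactants, with the zero-point and thermal terms included. The next stop is a 21.2 kcal/mol barrier above the separated molecules, in enthalpy at ωB97M-V/def2-TZVP//B3LYP-D3(BJ)/def2-SVP in the gas phase. The barrier, counted from the separated molecules, moves by 0.3 kcal/mol when enthalpy takes the place of electronic energy at B3LYP-D3(BJ)/def2-SVP in the gas phase: the two values count as about the same.

Then comes a 33.5 kcal/mol barrier above the separated molecules, in free energy (harmonic, 1 atm) at ωB97M-V/def2-TZVP//B3LYP-D3(BJ)/def2-SVP in the gas phase. The barrier, counted from the separated molecules, rises by 12.6 kcal/mol when free energy (harmonic, 1 atm) takes the place of electronic energy at B3LYP-D3(BJ)/def2-SVP in the gas phase. Changing the treatment of the low modes brings a 34.5 kcal/mol barrier above the separated molecules, in free energy (low modes after Grimme, 1 atm) at ωB97M-V/def2-TZVP//B3LYP-D3(BJ)/def2-SVP in the gas phase. The last switch is the standard state, which brings a 31.7 kcal/mol barrier above the separated molecules, in free energy (harmonic, 1 M) at ωB97M-V/def2-TZVP//B3LYP-D3(BJ)/def2-SVP in the gas phase and a 32.6 kcal/mol barrier above the separated molecules, in free energy (low modes after Grimme, 1 M) at ωB97M-V/def2-TZVP//B3LYP-D3(BJ)/def2-SVP in the gas phase.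

All of that stood on one zero, and the two partners also offer a second one. Moving the zero gives a 25.0 kcal/mol barrier above the complex of the two partners, in electronic energy at ωB97M-V/def2-TZVP//B3LYP-D3(BJ)/def2-SVP in the gas phase. The matching free-energy entry is a 27.0 kcal/mol barrier above the complex of the two partners, in free energy (harmonic, 1 atm) at ωB97M-V/def2-TZVP//B3LYP-D3(BJ)/def2-SVP in the gas phase. Counted from the complex of the two partners the barrier in electronic energy at B3LYP-D3(BJ)/def2-SVP in the gas phase is 5.7 kcal/mol higher than counted from the separated molecules. Keep basis-set superposition in mind: with a double-zeta basis, partners that sit close use each other's basis functions, so the complex and the saddle point both come out a few kcal/mol too low relative to the separated molecules.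

Last, where the step leads. The path ends at a reaction energy that comes to -65.9 kcal/mol between the minima at the two ends of the path, in electronic energy at ωB97M-V/def2-TZVP//B3LYP-D3(BJ)/def2-SVP in the gas phase. Beside it stands a reaction energy that comes to -63.7 kcal/mol between the minima at the two ends of the path, in electronic energy at B3LYP-D3(BJ)/def2-SVP in the gas phase. The calculation also has a reaction energy that comes to -71.0 kcal/mol between the separate, relaxed molecules of the two sides, in electronic energy at ωB97M-V/def2-TZVP//B3LYP-D3(BJ)/def2-SVP in the gas phase. The blind forecast of -59.0 kcal/mol for the reaction energy in electronic energy between the separate, relaxed molecules of the two sides at ωB97M-V/def2-TZVP//B3LYP-D3(BJ)/def2-SVP in the gas phase lies 12.0 kcal/mol over the calculated value.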